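Study notes on one step, structures first: `CC(C)(C)[N+:3](=[CH2:4])[O-:5].O=C(C(F)(F)F)[CH:7]=[CH2:6]>>CC(C)(C)[N:3]1[CH2:4][CH2:6][C@H:7](C(=O)C(F)(F)F)[O:5]1`.

The first thing the forecaster thought was that the strongly withdrawing trifluoroacetyl group on C7 would make C6 the more electrophilic end of the alkene. The step drawn here, read from left to right, is a 1,3-dipolar cycloaddition of a nitrone to an alkene. Partner A is `[CH2:4]=[N+:3]([O-:5])C(C)(C)C`, which bears N3, C4 and O5, and partner B is `[CH2:6]=[CH:7]C(=O)C(F)(F)F`, which bears C6 and C7.

Reading the drawing before going on. N3 carries the tert-butyl group and O5, and N3 is joined to C4 by a double bond. The formal charges sit on these two heteroatoms, plus on N3 and minus on O5. C6 is the terminal methylene carbon, double-bonded to C7, and C7 carries the trifluoroacetyl group. Two bonds must form, C4-C6 and O5-C7, and the product is a five-membered ring of N3, C4, C6, C7 and O5. C4-N3 drops to a single bond, and C6-C7 drops to a single bond.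

Back to the forecast. The forecaster reasoned that C4 would attack C6 first, and that O5 would then close onto C7. The forecaster argued that C7 would be the poorer target, since it carried the ketone and was less electrophilic. It expected a definite length for each new bond at the transition state, with C4-C6 clearly the shorter of the two. For the barrier, the forecaster thought that an alkene this electron-poor would have a reduced electronic barrier, and it reasoned that the tert-butyl group near the carbonyl would add some cost. Weighing both, the forecaster inferred one value for the climb above the complex. The forecaster concluded that a quite exothermic reaction would have an early transition state.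

Now to the computed saddle point, one new bond at a time. Take the carbon-carbon bond: the product end has C4-C6 at 1.54 Å at the product end of the path, and the optimised saddle point has C4-C6 at 2.02 Å at the transition state. The forecast of 2.20 Å for C4-C6 came out 0.18 Å too long. On to the carbon-oxygen bond, where the product end has O5-C7 at 1.44 Å at the product end of the path and the optimised saddle point has O5-C7 at 2.43 Å at the transition state. The forecast of 2.50 Å for O5-C7 came out 0.07 Å too long, which counts as a hit.

Next, the electrons. By bond order is meant the Wiberg bond order in the IAO basis, by charge the IAO charge, at B3LYP-D3(BJ)/def2-SVP. The two new bonds appear as C4-C6 with a bond order of 0.49 at the transition state and O5-C7 with a bond order of 0.17. Inside the partners stand C4-N3 with a bond order of 1.31, C6-C7 with a bond order of 1.44 and N3-O5 with a bond order of 1.34. Put as progress, C4-C6 has covered 48% of the way to its product bond order, and O5-C7 has covered 17% of the way to its product bond order. For the course of the path, along the path C4-C6 changes before O5-C7, and the path runs in two stages through a single transition state, with no minimum between them. On average the two forming bonds stand at 32% of their change in bond order at the transition state, with a synchronicity of 0.52 at the transition state. As for where the saddle point sits on the path, the blind forecast that the transition state would be early holds: the transition state is early.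

Charge moves between the molecules by this point: partner A has given up 0.18 e of charge at the transition state, and partner B has taken up 0.18 e of charge at the transition state. For the frontier orbitals, the calculation has the HOMO of partner A at -6.0 eV at B3LYP-D3(BJ)/def2-SVP and the LUMO of partner B at -2.7 eV at B3LYP-D3(BJ)/def2-SVP, and on the other side the HOMO of partner B at -7.9 eV at B3LYP-D3(BJ)/def2-SVP and the LUMO of partner A at -0.6 eV at B3LYP-D3(BJ)/def2-SVP. The gap from the HOMO of partner B to the LUMO of partner A at B3LYP-D3(BJ)/def2-SVP, 7.3 eV, is larger than the gap from the HOMO of partner A to the LUMO of partner B at B3LYP-D3(BJ)/def2-SVP, 3.4 eV.

Energies now. Unless something else is named, barriers are counted from the complex of the two partners and given in free energy (low modes after Grimme, 1 M), in the gas phase, at ωB97M-V/def2-TZVP//B3LYP-D3(BJ)/def2-SVP. The deformation of the partners carries an electronic distortion energy of partner A of 11.8 kcal/mol at B3LYP-D3(BJ)/def2-SVP in the gas phase and an electronic distortion energy of partner B of 8.7 kcal/mol at B3LYP-D3(BJ)/def2-SVP in the gas phase. Opposite those stands an electronic interaction energy of -26.7 kcal/mol between the two distorted partners at the transition state at B3LYP-D3(BJ)/def2-SVP in the gas phase. For the whole step, the path carries a reaction energy of -17.9 kcal/mol at ωB97M-V/def2-TZVP//B3LYP-D3(BJ)/def2-SVP in the gas phase, in free energy (low modes after Grimme, 1 M), between the minima at the two ends of the path. Last, the climb itself: the calculation gives a barrier of 12.3 kcal/mol at ωB97M-V/def2-TZVP//B3LYP-D3(BJ)/def2-SVP in the gas phase, in free energy (low modes after Grimme, 1 M), above the complex of the two partners. The blind forecast of 17.0 kcal/mol for the barrier in free energy (low modes after Grimme, 1 M) above the complex of the two partners at ωB97M-V/def2-TZVP//B3LYP-D3(BJ)/def2-SVP in the gas phase came out 4.7 kcal/mol too high.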